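Question: for the addition of `N[C:3](=O)[O:6]O` across the triple bond of `[CH:9]#[C:8]C`, how high is the barrier at each of the levels applied to this saddle point, and how far does each number stand from that of the geometry's own level?

Answer. Two bonds have to be made, C9-C3 and C8-O6, and one has to be broken, C3-O6. With the labels in place the step is `C[C:8]#[CH:9].N[C:3](=O)[O:6]O>>C/[C:8](=[CH:9]/[C:3](N)=O)[O:6]O`. In the peroxy compound `N[C:3](=O)[O:6]O`, the carbonyl carbon C3 carries an amino group, the carbonyl oxygen and O6, and O6 is bonded on its other side to the oxygen of a hydroxyl group. In the alkyne `C[C:8]#[CH:9]`, C8 bears the methyl group and C9 bears the hydrogen. The alkyne takes its place between C3 and O6: the amide carbon ends up on C9 and the hydroperoxy group on C8. C8-C9 drops to a double bond, as drawn in the product `C/[C:8](=[CH:9]/[C:3](N)=O)[O:6]O`. At the saddle point the reacting atoms C3, O6, C8 and C9 form a ring of four atoms.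

The saddle point and the minima on both sides were optimised at B3LYP-D3(BJ)/def2-SVP in the gas phase. Every other level is a single point on those geometries. What is open is this: what does the climb to the four-membered ring cost, and by how much does the answer differ from level to level?

One convention is needed before any energy: unless something else is named, an energy here is an electronic energy at B3LYP-D3(BJ)/def2-SVP in the gas phase, and a barrier is counted from the separated molecules. At the geometry's own level the approach of the two molecules costs a 47.8 kcal/mol barrier in electronic energy above the separated molecules at B3LYP-D3(BJ)/def2-SVP in the gas phase. With the same basis set, the next level yields a 52.8 kcal/mol barrier in electronic energy above the separated molecules at B3LYP/def2-SVP//B3LYP-D3(BJ)/def2-SVP in the gas phase. Next in the series stands a 56.9 kcal/mol barrier in electronic energy above the separated molecules at M06-2X/def2-TZVP//B3LYP-D3(BJ)/def2-SVP in the gas phase. The fourth level assigns the step a 53.6 kcal/mol barrier in electronic energy above the separated molecules at ωB97M-V/def2-TZVP//B3LYP-D3(BJ)/def2-SVP in the gas phase.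

Now the shifts against the geometry's own level, in the same order. Going from B3LYP-D3(BJ)/def2-SVP to B3LYP/def2-SVP//B3LYP-D3(BJ)/def2-SVP, in electronic energy in the gas phase, raises the barrier, counted from the separated molecules, by 5.0 kcal/mol. Going from B3LYP-D3(BJ)/def2-SVP to M06-2X/def2-TZVP//B3LYP-D3(BJ)/def2-SVP, in electronic energy in the gas phase, raises the barrier, counted from the separated molecules, by 9.1 kcal/mol. Going from B3LYP-D3(BJ)/def2-SVP to ωB97M-V/def2-TZVP//B3LYP-D3(BJ)/def2-SVP, in electronic energy in the gas phase, raises the barrier, counted from the separated molecules, by 5.8 kcal/mol.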